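`O=[N+]([O-])c1ccc(-c2cc[c:9](-[c:5]3[n:3][o:8][c:1](=O)[o:6]3)cn2)cc1`

The question is what the five-membered ring on C9 does in this step and how high the barrier is. C9 is a carbon of a six-membered ring with one ring nitrogen: one ring carbon separates it from that nitrogen, and the ring carbon para to it bears a phenyl ring with a para nitro group. C9 carries C5, a carbon of the five-membered ring, whose atoms run C5, N3, O8, C1, O6 and back to C5. C5 is thus flanked by N3 and O6, and N3 is bonded to O8, so the ring holds a nitrogen-oxygen single bond. C1 sits between O8 and O6 and carries a carbonyl oxygen outside the ring.

The reaction as drawn is `O=[N+]([O-])c1ccc(-c2cc[c:9](-[c:5]3[n:3][o:8][c:1](=O)[o:6]3)cn2)cc1>>O=[C:1]=[O:8].O=[N+]([O-])c1ccc(-c2cc[c:9]([N:3]=[C:5]=[O:6])cn2)cc1`. On the right stand carbon dioxide, `O=[C:1]=[O:8]`, made of C1, O8 and the carbonyl oxygen, and the isocyanate `[O:6]=[C:5]=[N:3][c:9]1ccc(-c2ccc([N+](=O)[O-])cc2)nc1`, in which C5 lies between N3 and O6 and the six-membered ring is attached through C9 to N3. So C9 changes its partner from carbon to nitrogen: the C9-N3 bond forms and C9-C5 breaks. The ring opens at two places: N3-O8 breaks and C1-O6 breaks. C5-O6 rises to a double bond in the isocyanate, and O8-C1 rises to a double bond in carbon dioxide. That counts one bond formed and three broken, all in the same step, while the nitro group and the phenyl ring stay as drawn.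

How high is that step? No structure was relaxed in a solvent: each number there rests on single points at the gas-phase geometries and is set against the gas phase; energies are electronic, at B3LYP-D3(BJ)/def2-SVP, the barrier counted from the minimum at the reactant end of the path; 0.5 kcal/mol or less counts as about the same. The passage from the ring to the two products has a barrier of 42.3 kcal/mol in the gas phase in the calculation. In the conductor-like model acetonitrile leaves the barrier unchanged to the tenth of a kcal/mol and toluene lowers it by 0.1 kcal/mol: both count as about the same as in the gas phase. In SMD acetonitrile lowers the barrier by 0.1 kcal/mol and toluene leaves it unchanged to the tenth of a kcal/mol: both count as about the same as in the gas phase. Which of the two continuum models is used, the conductor-like one or SMD, moves the barrier by no more than 0.5 kcal/mol for either solvent. By charge is meant the IAO charge. The labelled atoms are C9 of the six-membered ring and C5, N3, O8, C1 and O6 of the five-membered ring as drawn, and at them C9-N3 forms, C9-C5, N3-O8 and C1-O6 break, and C5-O6 and O8-C1 rise to double bonds. Signs aside, the labelled atoms bear 0.35 e more charge at the transition state than at the reactant end of the path. In every 100 steps computed alike whose labelled atoms bear over 0.10 e more charge, signs aside, at the transition state, acetonitrile in the conductor-like model lowers the barrier in 62, raises it in 17 and leaves it about the same in 21: this step belongs to the 21 with about the same barrier; in SMD acetonitrile leaves this step's barrier about the same.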